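`C=C[N:6]([CH3:5])[CH2:8][N:2](N)N`

Four atoms make up the ring in which everything happens: C5, N6, C8 and N2. In the reactant `C=C[N:6]([CH3:5])[CH2:8][N:2](N)N` three sides of that ring are already bonds. The methyl carbon C5 hangs on N6, N6 is joined to the methylene carbon C8, and C8 is joined to N2, the nitrogen that bears two amino groups. The fourth side, between C5 and N2, is open.

The whole change is `C=C[N:6]([CH3:5])[CH2:8][N:2](N)N>>C=C[N:6]=[CH2:8].N[N:2](N)[CH3:5]`. Reading the two sides against each other: C5-N2 forms, C5-N6 breaks, N2-C8 breaks, and C8-N6 rises to a double bond. The methyl group thus passes from one nitrogen to the other, and the molecule comes apart into `C=CN=C` and `CN(N)N`.

The drawing says nothing beyond that, and a sceptic has to ask for it. Where on the path does the transition state lie? Does the methyl group change hands while N2-C8 is still there, or do all sides of the ring change at once? And how high is the barrier?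

Before any bond can be weighed, the yardstick has to be named: the charges are IAO charges and the bond orders are of Wiberg's kind, in the IAO basis. The energies need their convention too: the level is B3LYP-D3(BJ)/def2-SVP in the gas phase and the energies are given in electronic energy, unless something else is named; a barrier is counted from the minimum at the reactant end of the path.

The thing to look at now is the methyl carbon between its two nitrogens, with N2-C8 as the side to be checked against them. In the calculation, 25% into the stretch of the path in which the bonds change, the electronic energy at B3LYP-D3(BJ)/def2-SVP in the gas phase stands at 82.3 kcal/mol above the minimum at the reactant end of the path; C5-N2 is 2.10 Å long (bond order 0.38), C5-N6 is 2.17 Å long (0.46), N2-C8 is 1.48 Å long (0.91).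

How close is this to the top? On that, the transition state comes at 28% of the stretch of the path in which the bonds change. The height there comes out as an 82.6 kcal/mol barrier in electronic energy above the minimum at the reactant end of the path at B3LYP-D3(BJ)/def2-SVP in the gas phase. One number from one method is thin evidence for a sceptic, and on the same geometry the second method yields an 85.6 kcal/mol barrier in electronic energy above the minimum at the reactant end of the path at ωB97M-V/def2-TZVP//B3LYP-D3(BJ)/def2-SVP in the gas phase.

What remains to be known is what happens to the link between the two fragments beyond the top. The atoms to watch are again C5 with its two nitrogens, and beside them N2 and C8. Further on, 50% into the stretch of the path in which the bonds change, the electronic energy at B3LYP-D3(BJ)/def2-SVP in the gas phase stands at 64.9 kcal/mol above the minimum at the reactant end of the path; C5-N2 is 1.73 Å long (bond order 0.84), C5-N6 is 2.40 Å long (0.06), N2-C8 is 1.60 Å long (0.72).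

A single bond at single points is still a narrow basis, so it helps to ask where each of the two relevant bonds passes the middle of its own change. For the new bond, C5-N2 reaches half of its change at 32% of the stretch of the path in which the bonds change. For the link to the methylene carbon, N2-C8 reaches half of its change at 68% of that stretch.

That leaves the question of sequence, and the computed path settles it: along the path N2-C8 lags behind C5-N2.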